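In `c1ccc(C[C:4](/[CH:1]=[CH:5]\[CH:3]=[CH2:9])=[CH2:8])cc1` three carbon-carbon double bonds stand in a row. C4 carries the methylene end C8, the neighbour C1 and a benzyl group; the phenyl ring is separated from C4 by one methylene carbon. C9 and C8 are both unsubstituted methylene ends, and the double bond between C1 and C5 has its two arms on the same side. In the product `c1ccc(C[C:4]2=[CH:1][CH:5]=[CH:3][CH2:9][CH2:8]2)cc1` the new bond C9-C8 closes a six-membered ring. C3-C5 and C1-C4 each rise to a double bond. C9-C3, C5-C1 and C4-C8 each drop to a single bond.

The forecaster reasoned that the lowest minimum of the reactant would be an extended form. It expected the turn into a shape that brings the ends together to add to a barrier counted from that minimum. The benzyl group was expected to change the barrier hardly at all, because the forecaster thought the phenyl ring insulated from the triene. For the reaction energy the forecaster argued that a sigma bond would be won for a weaker pi bond, and that a conjugated diene would remain.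

For what comes next, energies are given in electronic energy at ωB97M-V/def2-TZVP//B3LYP-D3(BJ)/def2-SVP in the gas phase, unless something else is named, and a barrier is counted from the reactant at its lowest located minimum. The saddle point lies at a barrier in electronic energy above the reactant at its lowest located minimum at ωB97M-V/def2-TZVP//B3LYP-D3(BJ)/def2-SVP in the gas phase that comes to 29.2 kcal/mol. On the height of this climb, the blind forecast of 32.0 kcal/mol for the barrier in electronic energy above the reactant at its lowest located minimum at ωB97M-V/def2-TZVP//B3LYP-D3(BJ)/def2-SVP in the gas phase was 2.8 kcal/mol too high. The blind forecast of -18.0 kcal/mol for the reaction energy in electronic energy between the separate, relaxed molecules of the two sides at ωB97M-V/def2-TZVP//B3LYP-D3(BJ)/def2-SVP in the gas phase was 4.7 kcal/mol too high.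

The same saddle point can be quoted in other kinds of energy. With the vibrational ground level included, going from electronic energy to electronic energy with zero-point energy at B3LYP-D3(BJ)/def2-SVP in the gas phase moves the barrier, counted from the reactant at its lowest located minimum, by 0.3 kcal/mol, which counts as about the same. The enthalpy of activation is the difference in heat content between the saddle point and the reactant, thermal terms included. The calculation finds a barrier in enthalpy above the reactant at its lowest located minimum at ωB97M-V/def2-TZVP//B3LYP-D3(BJ)/def2-SVP in the gas phase that comes to 28.3 kcal/mol. For the harmonic free energy, going from electronic energy to free energy (harmonic, 1 atm) at B3LYP-D3(BJ)/def2-SVP in the gas phase moves the barrier, counted from the reactant at its lowest located minimum, by 0.1 kcal/mol, which counts as about the same. With the other treatment of the low modes and the other standard state, the result is a barrier in free energy (low modes after Grimme, 1 M) above the reactant at its lowest located minimum at ωB97M-V/def2-TZVP//B3LYP-D3(BJ)/def2-SVP in the gas phase that comes to 29.3 kcal/mol.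

The starting point of the count is a separate choice. Counted from where the path itself ends on the reactant side, the step has a barrier in electronic energy above the minimum at the reactant end of the path at ωB97M-V/def2-TZVP//B3LYP-D3(BJ)/def2-SVP in the gas phase that comes to 24.3 kcal/mol.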